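The forecaster could see the two drawn structures, the list of bonds that change, the level of theory and the medium, and no number from the calculation. The reactant is `C[CH:2](C)[CH2:4][NH:8][CH:3]=[C:5]=[O:6]` and the product is `C[CH:2](C)/[C:5]([O-:6])=[CH:3]\[NH+:8]=[CH2:4]`. Read side by side, the drawings show one carbon group changing its partner. In the reactant C2 carries two methyl groups and is bonded to the methylene carbon C4, which is bonded to N8. N8 is bonded to C3, and C3 is bonded to C5, the carbon that bears O6. In the product the C2-C5 bond forms and the C2-C4 bond breaks. C4 is then drawn doubly bonded to a positively charged N8, and O6 is drawn with a negative charge, the C5-O6 double bond having become a single bond. The reacting atoms C2, C4, N8, C3 and C5 make a ring of five atoms at the transition state.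

The forecaster reasoned that a shift of a carbon group between two distant positions has no helpful orbital overlap (a mistaken premise, since here the N8 lone pair and the ketene π system can provide some), so that the barrier should be high. It thought that the secondary carbon would tolerate some positive charge while bridging, and that the nitrogen would support both the receiving carbon and the developing iminium end. These two features were expected to soften the barrier somewhat. The forecaster judged that a product with separated charges, lacking any surrounding medium, should lie well above the reactant. The forecaster inferred that the transition state would therefore look like the product. The breaking bond was expected to be considerably stretched, and the forming bond was expected to be slightly the shorter of the two.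

The geometry comes before the energies. At the saddle point the calculation gives lengths of 2.15 Å for C2-C5 and 2.26 Å for C2-C4 at the transition state. The electronic side needs a definition: bond orders are Wiberg bond orders in the IAO basis and charges are IAO charges, at B3LYP-D3(BJ)/def2-SVP on the data set's geometries. By that measure the calculation gives a C2-C5 bond order of 0.40 at the transition state and a C2-C4 bond order of 0.37. On how far each has come: C2-C5 has made 42% of its change in bond order, and C2-C4 has made 62% of its change in bond order. For the pair, the two forming and breaking bonds have made 52% of their change in bond order on average. The neighbouring bonds show a C4-N8 bond order of 1.33, a C5-O6 bond order of 1.86 and a C3-C5 bond order of 1.45. The calculation also assigns C2 with a charge of -0.18 e and C5 with a charge of 0.31 e.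

For the energies a convention is required: what follows is electronic energy at B3LYP-D3/TZVP in the gas phase wherever nothing else is named, with each barrier counted from the reactant as the data set optimised it on its own. The energies are the RGD1 data set's own, at B3LYP-D3/TZVP; the set assigned the saddle point to this reaction with a trained classifier and reports no path followed from it at a DFT level; bond orders and charges are ours, at B3LYP-D3(BJ)/def2-SVP on the data set's geometries. The calculation gives a barrier of 57.1 kcal/mol in electronic energy at B3LYP-D3/TZVP in the gas phase (above the reactant as the data set optimised it on its own). Between the two sides it gives a reaction energy of 3.6 kcal/mol in electronic energy at B3LYP-D3/TZVP in the gas phase (between the molecules of the two sides, each as the data set optimised it on its own). For the back reaction it gives a reverse barrier of 53.5 kcal/mol in electronic energy at B3LYP-D3/TZVP in the gas phase (above the product as the data set optimised it on its own).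

The verdicts go item by item. On the height: the blind forecast of 44.0 kcal/mol for the barrier in electronic energy at B3LYP-D3/TZVP in the gas phase (above the reactant as the data set optimised it on its own) came out 13.1 kcal/mol too low. On the forming bond: the blind forecast of 2.05 Å for C2-C5 at the transition state came out 0.10 Å too short, which counts as a hit. On the breaking bond: the forecast of 2.10 Å for C2-C4 came out 0.16 Å too short. On the look of the saddle point: the blind forecast that the transition state would be late does not hold: the saddle point is central.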